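Which bonds have to be made in `C[C:6]#[N+:8][CH2-:3].C[C:7]#[C:1]c1cccc(C(F)(F)F)c1>>C[C:6]1=[N:8][CH2:3][C:1](c2cccc(C(F)(F)F)c2)=[C:7]1C`? Two bonds form, C6-C7 and C3-C1, and each joins an atom of one molecule to an atom of the other.

As drawn, from left to right, this step is a 1,3-dipolar cycloaddition of a nitrile ylide to an alkyne.

What does the ylide carry at its reacting atoms? C6 bears a methyl group and is tied to N8 by a carbon-nitrogen triple bond. N8 holds the formal positive charge. C3 is a methylene end with the formal negative charge, joined to N8 by a single bond.

What does the alkyne carry? C7 and C1 are the two ends of its triple bond. C7 bears a methyl group. C1 bears a phenyl ring, and that ring has a trifluoromethyl group meta to C1.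

Which end meets which? As drawn, the methylene end C3 bonds to the aryl-bearing C1, and C6 bonds to the methyl-bearing C7.

What is new in the product? A five-membered ring of C6, N8, C3, C1 and C7 has closed. C7-C1 is drawn as a double bond in it, and a carbon-nitrogen double bond joins C6 to N8. The ring has a methylene group at C3, the aryl group at C1, and methyl groups at C6 and C7. The product carries no formal charges.

On geometries from B3LYP-D3(BJ)/def2-SVP throughout: electronic energies in the gas phase, with barriers from the complex of the two partners.

From B3LYP-D3(BJ)/def2-SVP to ωB97M-V/def2-TZVP this step's barrier goes from 11.2 kcal/mol to 12.7 kcal/mol: by +1.5 kcal/mol. Its class, 42 steps computed alike, has a median of +1.2 kcal/mol for that change, with eight of ten from +0.4 kcal/mol to +1.8 kcal/mol: this step lies inside that span. For a next step computed alike expect the barrier at ωB97M-V/def2-TZVP within 0.8 kcal/mol of its barrier at B3LYP-D3(BJ)/def2-SVP plus the class's median: of the steps counted, eight of ten or more bear that out. With nothing added this step's barriers at B3LYP-D3(BJ)/def2-SVP and at ωB97M-V/def2-TZVP lie 1.5 kcal/mol apart; once the median is added the distance is 0.3 kcal/mol (the sum: 12.4 kcal/mol): within the allowance. This step is one of the 42 steps counted.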